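Consider the four-membered ring of `C[N:7]1[C:4](=O)[CH2:1][C@@H:2]1c1ccncc1`. N7 carries a methyl group and C4 a carbonyl oxygen. C2 bears one hydrogen and a pyridine ring, joined through the ring carbon opposite the pyridine nitrogen, while C1 is a methylene group lying between C4 and C2. The step under discussion is `C[N:7]1[C:4](=O)[CH2:1][C@@H:2]1c1ccncc1>>C[N:7]=[C:4]=O.c1cc([CH:2]=[CH2:1])ccn1`. As drawn, from left to right, this step is a [2+2] cycloreversion of a beta-lactam to an alkene and an isocyanate.

Two bonds of the four-membered ring break, C1-C4 and C2-N7, and these are opposite edges of that ring. C1-C2 rises to a double bond in the alkene, which keeps the pyridine ring. N7-C4 rises to a double bond in the isocyanate, which keeps the methyl group and the carbonyl oxygen. The saddle point and the minima on both sides were optimised at B3LYP-D3(BJ)/def2-SVP, and every other level named below is a single point on those geometries. How high is the barrier at the geometry's own level? What do the single points give for this one saddle point? And what separates the two sides of the reaction?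

For the energies, what follows is electronic energy at B3LYP-D3(BJ)/def2-SVP in the gas phase wherever nothing else is named, with each barrier counted from the reactant at its lowest located minimum. The optimisation level itself yields a barrier in electronic energy above the reactant at its lowest located minimum at B3LYP-D3(BJ)/def2-SVP in the gas phase that comes to 51.1 kcal/mol. The first single point keeps the density functional of the optimisation with another basis set, and the calculation there arrives at a barrier in electronic energy above the reactant at its lowest located minimum at B3LYP-D3(BJ)/6-31G(d)//B3LYP-D3(BJ)/def2-SVP in the gas phase that comes to 48.3 kcal/mol. The next single point brings a barrier in electronic energy above the reactant at its lowest located minimum at PBE0-D3(BJ)/def2-TZVP//B3LYP-D3(BJ)/def2-SVP in the gas phase that comes to 53.0 kcal/mol. A third gives a barrier in electronic energy above the reactant at its lowest located minimum at ωB97M-V/def2-TZVP//B3LYP-D3(BJ)/def2-SVP in the gas phase that comes to 55.7 kcal/mol. The last of the series gives a barrier in electronic energy above the reactant at its lowest located minimum at ωB97X-D/def2-SVP//B3LYP-D3(BJ)/def2-SVP in the gas phase that comes to 61.7 kcal/mol.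

Now the isocyanate and the alkene as separate molecules. The optimisation level assigns them a reaction energy of 17.5 kcal/mol in electronic energy between the separate, relaxed molecules of the two sides at B3LYP-D3(BJ)/def2-SVP in the gas phase. The first two single points supply a reaction energy of 18.3 kcal/mol in electronic energy between the separate, relaxed molecules of the two sides at B3LYP-D3(BJ)/6-31G(d)//B3LYP-D3(BJ)/def2-SVP in the gas phase and a reaction energy of 21.3 kcal/mol in electronic energy between the separate, relaxed molecules of the two sides at PBE0-D3(BJ)/def2-TZVP//B3LYP-D3(BJ)/def2-SVP in the gas phase. The remaining two supply a reaction energy of 18.6 kcal/mol in electronic energy between the separate, relaxed molecules of the two sides at ωB97M-V/def2-TZVP//B3LYP-D3(BJ)/def2-SVP in the gas phase and a reaction energy of 24.4 kcal/mol in electronic energy between the separate, relaxed molecules of the two sides at ωB97X-D/def2-SVP//B3LYP-D3(BJ)/def2-SVP in the gas phase.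

How far does each single point stand from the barrier at the geometry's own level? Taking the levels in the same order, set against B3LYP-D3(BJ)/def2-SVP, B3LYP-D3(BJ)/6-31G(d)//B3LYP-D3(BJ)/def2-SVP lowers the barrier, counted from the reactant at its lowest located minimum, by 2.8 kcal/mol, both in electronic energy in the gas phase. For the next single point, set against B3LYP-D3(BJ)/def2-SVP, PBE0-D3(BJ)/def2-TZVP//B3LYP-D3(BJ)/def2-SVP raises the barrier, counted from the reactant at its lowest located minimum, by 1.9 kcal/mol, both in electronic energy in the gas phase. For the third, set against B3LYP-D3(BJ)/def2-SVP, ωB97M-V/def2-TZVP//B3LYP-D3(BJ)/def2-SVP raises the barrier, counted from the reactant at its lowest located minimum, by 4.6 kcal/mol, both in electronic energy in the gas phase. For the last of the series, set against B3LYP-D3(BJ)/def2-SVP, ωB97X-D/def2-SVP//B3LYP-D3(BJ)/def2-SVP raises the barrier, counted from the reactant at its lowest located minimum, by 10.6 kcal/mol, both in electronic energy in the gas phase.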